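`C1CC1[C:4]([CH:8]=[CH2:7])=[CH2:5].C[C:2]#[C:6]C#N`

Student: What happens to this ring closure when the group on C4 is cyclopropyl in one reaction and fluoro in the other?

Tutor: Let us begin with the drawing, before any energy. The cyclopropyl member runs `C1CC1[C:4]([CH:8]=[CH2:7])=[CH2:5].C[C:2]#[C:6]C#N>>C[C:2]1=[C:6](C#N)[CH2:5][C:4](C2CC2)=[CH:8][CH2:7]1`. The fluoro member has the diene `[CH2:7]=[CH:8][C:4](=[CH2:5])F` in place of `[CH2:7]=[CH:8][C:4](=[CH2:5])C1CC1`, and the alkyne `C[C:2]#[C:6]C#N` stays as it is. That alkyne carries a methyl group on C2 and a cyano group on C6. In both reactions C7-C2 and C5-C6 form, and a ring of six atoms closes. C4-C5 and C7-C8 drop to single bonds, C2-C6 drops from a triple to a double bond, and C8-C4 rises to a double bond. Now place the change. The varied group sits on C4, and C4 gains no new bond of its own. C4 is bonded to C5, though, and C5 gains a bond to C6.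

What might one guess from these structures alone? The forecaster reasoned that the barrier would depend on how the group tunes the diene as a partner for the electron-poor alkyne. It reasoned that the cyclopropyl ring would push electron density into the diene. The forecaster thought fluorine would make the diene a poorer donor toward the alkyne. The forecaster concluded that the cyclopropyl diene would have the lower barrier, and it guessed a size for the gap.

On the energies, energies are given in electronic energy at ωB97M-V/def2-TZVP//B3LYP-D3(BJ)/def2-SVP in the gas phase and a barrier is counted from the separated molecules, unless something else is named. As to the pair of barriers, the blind forecast that the cyclopropyl member would have the lower barrier holds: the barrier in electronic energy above the separated molecules at ωB97M-V/def2-TZVP//B3LYP-D3(BJ)/def2-SVP in the gas phase for the cyclopropyl member, 22.0 kcal/mol, is lower than that for the fluoro member, 24.6 kcal/mol. The blind forecast of 2.5 kcal/mol for the gap by which the cyclopropyl member would lie below the other, both barriers taken in electronic energy above the separated molecules at ωB97M-V/def2-TZVP//B3LYP-D3(BJ)/def2-SVP in the gas phase, came out 0.1 kcal/mol too small, which counts as a hit. Read from one member to the other, the barrier in electronic energy above the separated molecules at ωB97M-V/def2-TZVP//B3LYP-D3(BJ)/def2-SVP in the gas phase of the cyclopropyl member lies 2.6 kcal/mol below that of the fluoro member.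

Now look at each transition state, and keep C5-C6 in mind as the forming bond beside the change. On terms, by bond order is meant the Wiberg bond order in the IAO basis, by charge the IAO charge, at B3LYP-D3(BJ)/def2-SVP. In the calculation, the transition state is early in both members. The two members are about the same in the mean share of their change in bond order that the two forming bonds have made, the charge on C7, the charge on C2, the charge on C6 and the synchronicity, all at the transition state. Turn then to C5, the methylene end bonded to C4: the charge on C5 at the transition state of the cyclopropyl member, -0.26 e, is more positive than that at the transition state of the fluoro member, -0.30 e.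

At the end of the path stand the ring products `CC1=C(C#N)CC(C2CC2)=CC1` and `CC1=C(C#N)CC(F)=CC1`, and the reaction energy in electronic energy between the separate, relaxed molecules of the two sides at ωB97M-V/def2-TZVP//B3LYP-D3(BJ)/def2-SVP in the gas phase for the cyclopropyl member, -65.4 kcal/mol, is lower than that for the fluoro member, -63.9 kcal/mol. Taken at the geometry level, the barrier in electronic energy above the separated molecules at B3LYP-D3(BJ)/def2-SVP in the gas phase for the fluoro member, 19.4 kcal/mol, is higher than that for the cyclopropyl member, 16.4 kcal/mol.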